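The forecaster thought first of the ring that the reacting atoms would have to make. We have `O=CCN1CC1` on the board, labelled as `C(N1C[CH2:3]1)[CH:9]=[O:5]`, and next to it the product `C1N2C[C@@H:3]2[C@@H:9]1[OH:5]`. Let us read off what is drawn. C3 is a carbon of the three-membered ring that holds the nitrogen, and it carries H3. C9 is the aldehyde carbon, doubly bonded to O5, and a methylene group ties it to the ring nitrogen. In the product C9-C3 forms, O5-H3 forms and C3-H3 breaks, while O5-C9 drops to a single bond. The new carbon-carbon bond closes a four-membered ring that shares an edge with the three-membered one, and O5 now bears a hydrogen.

Four atoms change their bonding, and they form a ring of four at the transition state. The forecaster reasoned that a hydrogen handed over within so tight a ring would be strongly disfavoured. It reasoned that the hydrogen would have to be shared between two atoms that are themselves being drawn toward each other, and that the orbitals should be poorly aligned. The forecaster argued that the donor carbon would offer no unsaturation to steady the partial bonds. It thought that the bond from the small-ring carbon to its hydrogen should be a strong one, because the small ring would force high s character into it. The forecaster judged that the polarity of the carbonyl group and the nitrogen lone pair might help somewhat, but that this could not offset the geometric cost. From all this the forecaster expected a very high barrier.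

On the look of the saddle point, the forecaster pictured the fused bicyclic product as costly in energy. It reasoned that the transition state should therefore look like the product. The forecaster expected the bond from carbon to hydrogen to be considerably stretched there, and it expected the new carbon-carbon bond to be substantially formed. Its guess for the position was a late transition state.

Now we turn to the calculation.

The energies at ωB97X-D3/def2-TZVP are enthalpies in the gas phase, each side as the set optimised it: the energies and the saddle point come from the data set of Grambow, Pattanaik and Green, which checked that the motion of the imaginary mode fits the bonds that change and reports no path followed down from the saddle point. Ours, at B3LYP-D3(BJ)/def2-SVP on the set's geometries, are the bond orders (Wiberg, IAO basis), the IAO charges and any energy named at that level.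

We take the geometry of the four-atom ring before anything else. The saddle point shows lengths of 1.82 Å for C9-C3 and 1.34 Å for O5-H3 and 1.36 Å for C3-H3 at the transition state. For scale we set beside these the calculated C3-H3 at 1.09 Å in the reactant. On the product side the calculation gives C9-C3 at 1.52 Å in the product and O5-H3 at 0.96 Å.

Next we ask how the bond orders stand in that one picture. The calculation gives C9-C3 with a bond order of 0.51 at the transition state, O5-H3 with a bond order of 0.25 and C3-H3 with a bond order of 0.31. The carbonyl bond appears as O5-C9 with a bond order of 1.17. Turned into shares of each bond's change: C3-H3 has made 68% of its change in bond order, and O5-H3 has made 29% of its change in bond order. For the hydrogen's two bonds: at the transition state, O5-H3 is less advanced than C3-H3. For the carbon-carbon bond, C9-C3 has made 52% of its change in bond order at the transition state. Over the whole set, the three forming and breaking bonds have made 50% of their change in bond order on average.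

What do the charges on the hydrogen and the oxygen look like? The calculation gives H3 with a charge of 0.12 e in the reactant and O5 with a charge of -0.37 e. At the saddle point it gives H3 with a charge of 0.36 e at the transition state and O5 with a charge of -0.64 e.

Then the energies. The calculation gives a barrier of 82.8 kcal/mol above the reactant. Between the two sides it gives a reaction energy of 12.7 kcal/mol. For the way back we have a reverse barrier of 70.1 kcal/mol above the product.

Now we go through the items one by one. On the height: the blind forecast of 58.0 kcal/mol for the barrier came out 24.8 kcal/mol too low. On the carbon-carbon distance: the blind forecast of 2.05 Å for C9-C3 at the transition state came out 0.23 Å too long. On the breaking bond to hydrogen: the forecast of 1.38 Å for C3-H3 came out 0.02 Å too long, which counts as a hit. On the position of the saddle point: the blind forecast that the transition state would be late does not hold: the transition state is central.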